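`C=C/[CH:6]=[N+:8](/C)[CH2-:7].CO[CH:4]=[CH2:9]`

Notes for later: as drawn, a vinyl group sits on C6, a methyl group on N8 and a methoxy group on C4 in `C=C/[CH:6]=[N+:8](/C)[CH2-:7].CO[CH:4]=[CH2:9]>>C=C[C@@H:6]1[N:8](C)[CH2:7][C@@H:4](OC)[CH2:9]1`. As drawn, from left to right, this step is a 1,3-dipolar cycloaddition of an azomethine ylide to an alkene. The left side holds two molecules. `C=C/[CH:6]=[N+:8](/C)[CH2-:7]` is the dipole, the chain C6, N8, C7, with the formal positive charge on N8 and the formal negative charge on C7, a methylene carbon. `CO[CH:4]=[CH2:9]` is methyl vinyl ether, whose alkene runs from C4 to the methylene end C9. The right side is one molecule, `C=C[C@@H:6]1[N:8](C)[CH2:7][C@@H:4](OC)[CH2:9]1`, a pyrrolidine: a five-membered ring of N8, C6, C9, C4 and C7, with no formal charge anywhere. Two bonds form: C6-C9 is a new bond between the vinyl-bearing carbon of the dipole and the methylene end of the alkene, and C7-C4 is a new bond between the methylene carbon of the dipole and the methoxy-bearing carbon. The C6-N8 double bond drops to a single bond, and the C9-C4 double bond drops to a single bond. C6 and C4 are stereocentres in the product, each drawn with a defined configuration. The geometries come from B3LYP-D3(BJ)/def2-SVP and stay the same at both levels; the comparison is of electronic energies in the gas phase; reaction energies are differences between the separate, relaxed molecules of the two sides. This step's reaction energy is -56.3 kcal/mol at B3LYP-D3(BJ)/def2-SVP and -65.0 kcal/mol at ωB97M-V/def2-TZVP: the reaction energy shifts by -8.7 kcal/mol. For this class (449 counted steps), the shift has a median of -6.9 kcal/mol, eight of ten from -8.5 kcal/mol to -5.0 kcal/mol; this step, one of those counted, lies under that span. For a further step of this class, take 6.9 kcal/mol off the value at B3LYP-D3(BJ)/def2-SVP, and the result estimates that step's reaction energy at ωB97M-V/def2-TZVP, give or take 1.9 kcal/mol, that span's farthest reach from its median; the margin tells how well the one level can stand in for the other in this class, not how accurate either is. This step by the rule: -56.3 kcal/mol less 6.9 kcal/mol comes to -63.2 kcal/mol; the calculation at ωB97M-V/def2-TZVP has -65.0 kcal/mol, 1.8 kcal/mol away, inside the margin; a step beyond the span's end nearer the median can still lie inside the margin, which is the span's longer side.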